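Student: Which bonds change in `C[C@@H:4]([CH2:5]C#N)[N+:2](C)(C)[O-:3]>>C/[CH:4]=[CH:5]\C#N.C[N:2](C)[OH:3]`, and what should I allow for on the barrier of a next step of its class?

Tutor: Start with the bonds that have to be made and broken: H5-O3 forms, while H5-C5 and C4-N2 break. As drawn, from left to right, this step is a Cope elimination. The reactant is a single molecule, an amine oxide. Its nitrogen, N2, carries a formal positive charge and bears two methyl groups, O3 and C4. O3 is bonded to N2 alone and carries the formal negative charge. C4 is a stereocentre: it bears a methyl group, one hydrogen, N2 and C5. C5 is a methylene carbon: it bears the cyano group, C4 and two hydrogens, and H5 is the one of these that moves. The nitrogen and the cyano group therefore stand on neighbouring carbons.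

Now trace the chain that links the reacting atoms in the reactant: H5 is bonded to C5, C5 to C4, C4 to N2 and N2 to O3. The new bond H5-O3 joins the two ends of that chain, and C4-N2 breaks in the same step. C5-C4 rises to a double bond. That double bond is what is new in `C/[CH:4]=[CH:5]\C#N`, with the methyl group on C4 and the cyano group on C5 drawn cis across it. The second product is dimethylhydroxylamine, `C[N:2](C)[OH:3]`, in which O3 now bears the former H5 and N2 carries no formal charge.

Barriers from the reactant at its lowest located minimum, in electronic energy, in the gas phase, on geometries optimised at B3LYP-D3(BJ)/def2-SVP. This step's barrier reads 11.5 kcal/mol at B3LYP-D3(BJ)/def2-SVP and 14.6 kcal/mol at B3LYP-D3(BJ)/def2-TZVP, a move by +3.1 kcal/mol. That move has a median of +2.9 kcal/mol in its class (58 steps computed alike) and runs from +1.7 kcal/mol to +3.7 kcal/mol in eight of ten: this step lies inside that span. For a next step of this class computed alike: add the class's median to the barrier at B3LYP-D3(BJ)/def2-SVP and allow for 1.2 kcal/mol: so near the sum came to the barrier at B3LYP-D3(BJ)/def2-TZVP in eight of ten or more of these steps. For this step too the sum came within the allowance: 14.4 kcal/mol, 0.2 kcal/mol from its barrier at B3LYP-D3(BJ)/def2-TZVP.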